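`C1N(CCOC1)[C:3](=[O:6])[N:8]1[CH2:2][CH2:7][CH:5]([CH2:4][CH2:1]1)[NH:9]S(=O)(c1c2ccccc2c(cc1)NC(c1c(cccc1)C)=O)=O`

The same groups hang from the piperidine ring at both ends of the step: a morpholine urea on N8 and, on C5, a sulfonamide whose N9 leads through sulfur to a naphthalene ring bearing a toluamide. The molecule is drawn here: `C1N(CCOC1)[C:3](=[O:6])[N:8]1[CH2:2][CH2:7][CH:5]([CH2:4][CH2:1]1)[NH:9]S(=O)(c1c2ccccc2c(cc1)NC(c1c(cccc1)C)=O)=O`. No bond forms or breaks: this is a piperidine ring passing out of its chair. The moving atoms are C4, C1, N8, C2, C7 and C5, which make up the whole ring, with N8 bonded to the urea carbon C3 and C3 bonded to O6. OrbMol v2 (a neural network potential) provided both energies and geometries.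

The blind forecast began from the plain carbocyclic ring and its passage from chair to twist-boat, then looked for features that shifted those values. N8, carrying the urea carbonyl, was taken to be almost flat, which gave the ring part of the necessary torsional distortion in advance and removed an axial hydrogen, and this pointed to a somewhat lower barrier. The carbonyl was thought to stay conjugated with N8 during the twisting, with the contacts around the morpholine and O6 changing little. N9 on C5 was read as a source of strain in the starting chair, through contacts with axial hydrogens on the carbons flanking N8, and the twist-boat was thought to relieve these contacts, trimming both the barrier and the end energy. In the twist form, C5 and N8 were seen moving toward each other, which might let the hydrogen on N9 lean toward O6 for a little extra stabilisation, while the naphthyl sulfonyl group swung passively away. The forecaster therefore committed to a barrier a little below that of the parent ring and an end state somewhat nearer the start than the parent's twist form.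

N9 on C5 is axial in the starting chair. A chair with an axial group need not be the lower of the ring's two chairs. The two minima are a chair and a twist-boat. The total pucker of the ring goes from 0.55 Å in the chair to 0.55 Å at the transition state and to 0.78 Å in the twist-boat. The departure from flat about N8-C3 measures about 40° at the saddle point. Gas-phase electronic energy is meant, measured from the first minimum. The ring crosses a 10.9 kcal/mol barrier. A single initial conformer underlies the barrier. The end lies 3.0 kcal/mol above the start, which leaves 7.9 kcal/mol for the reverse step. The potential imitates ωB97M-V with def2-TZVPD. The forecast of 9.5 kcal/mol for the barrier came out 1.4 kcal/mol too low. The guess for the end minus the start, 3.8 kcal/mol, proved 0.8 kcal/mol too high. The step ends short of the other chair, which was not calculated.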